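`O=C(NC[C:6](O)=[CH2:1])[CH:7]=O`

Which bonds between C1, C6, C7 and H7 have to be made and broken in `O=C(NC[C:6](O)=[CH2:1])[CH:7]=O>>O=C1NC[C:6](O)([CH3:1])[C:7]1=O`? In this step a carbon-carbon bond forms, a carbon-hydrogen bond forms, a carbon-hydrogen bond breaks and a carbon-carbon double bond becomes a single bond; the steps of its class, steps that start from one molecule, taken from a public data set and computed anew, all share this pattern of bonds between the same elements. Of a structure only the changing bonds, and which of them have an atom in common, decide on membership; 9 non-hydrogen atoms is the largest member's size.

What is the starting molecule? It is an open-chain amide. At one end of the chain stands an aldehyde group, C7 with its oxygen and H7, joined directly to the amide carbonyl carbon. The amide nitrogen carries one hydrogen and a methylene group, and that methylene group leads on to C6. C6 bears a hydroxyl group and is double-bonded to C1, the terminal methylene carbon. This end of the chain is an enol.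

What does each reacting atom do? H7 leaves C7 and goes to C1: C7-H7 breaks and C1-H7 forms. C6-C7 forms in the same step, and C6-C1 drops to a single bond. At the saddle point C1, C6, C7 and H7 form a ring of four atoms.

What is new in the product? C6-C7 closes a five-membered ring of C6, C7, the amide carbon, the nitrogen and the methylene carbon. C6 now bears the hydroxyl group and C1 as a methyl group, and C7 is a ketone carbon beside the amide carbonyl.

Barriers from the minimum at the reactant end of the path, in electronic energy, in the gas phase, on geometries optimised at B3LYP-D3(BJ)/def2-SVP. Between B3LYP/def2-SVP and B3LYP-D3(BJ)/def2-SVP this step's barrier moves by -1.2 kcal/mol: from 54.5 kcal/mol to 53.3 kcal/mol. Among the 53 steps of its class computed alike the median move is +0.1 kcal/mol; between -0.6 kcal/mol and +0.7 kcal/mol lie eight of ten: this step lies under the lower end of that span. A small median move, +0.1 kcal/mol: the allowance is what to mind; take the barrier at B3LYP/def2-SVP of a next step computed alike and add the median of its class; the barrier at B3LYP-D3(BJ)/def2-SVP should lie within 0.7 kcal/mol of that: it held in eight of ten or more of these steps. If nothing is added, this step's barrier at B3LYP/def2-SVP is 1.2 kcal/mol off the one at B3LYP-D3(BJ)/def2-SVP; once the median is added the distance is 1.3 kcal/mol (the sum: 54.6 kcal/mol): outside the allowance; on this step the median added makes the miss larger, not smaller. This step belongs to the 53 steps counted.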